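`C[c:6]1[nH][c:5](O)[cH:2][cH:4]1`

Four bonds have to be made or remade, C5-C6, C5-C2, C2-C4 and C6-C4, in `C[c:6]1[nH][c:5](O)[cH:2][cH:4]1>>C[C:6]12N[C:5]1(O)[CH:2]=[CH:4]2`. In this step, as in every member of its class, a carbon-carbon bond forms, an aromatic carbon-carbon bond becomes a double bond, two aromatic carbon-carbon bonds become single bonds and two aromatic carbon-nitrogen bonds become single bonds; the members are steps that start from one molecule, all from two public data sets and recomputed here. The sorting looks at the changing bonds and at which of them share an atom, at nothing beyond in the molecule; the members hold up to 9 non-hydrogen atoms.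

What is the starting molecule? It is a five-membered ring of four carbons and one nitrogen, drawn aromatic. The nitrogen carries a hydrogen and stands between C5 and C6. C5 bears a hydroxyl group and C6 a methyl group, while C2 and C4 carry one hydrogen each. C2 is bonded to C5, C4 to C6, and C2 to C4.

Which atoms become newly joined? C5 and C6 are both ring neighbours of the nitrogen, with no bond between them in the reactant. A new bond C5-C6 forms across the ring. It is the only new bond, and no bond breaks.

What happens to the remaining ring bonds between carbons? C5-C2 drops to a single bond, C6-C4 drops to a single bond, and C2-C4 rises to a double bond.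

What is new in the product, `C[C:6]12[CH:4]=[CH:2][C:5]1(O)N2`? It has two fused rings that share C5-C6: a three-membered ring of C5, C6 and the nitrogen, and a four-membered ring of C5, C2, C4 and C6. C5 and C6 each now bear four non-hydrogen neighbours.

Barriers from the minimum at the reactant end of the path, in electronic energy, in the gas phase, on geometries optimised at B3LYP-D3(BJ)/def2-SVP. Between B3LYP-D3(BJ)/def2-SVP and ωB97M-V/def2-TZVP this step's barrier moves by -3.0 kcal/mol: from 98.8 kcal/mol to 95.8 kcal/mol. Over 60 steps of the class, computed alike, that change has a median of -2.7 kcal/mol; its middle eight tenths run from -3.5 kcal/mol to -1.8 kcal/mol: this step lies inside that span. Take the barrier at B3LYP-D3(BJ)/def2-SVP of a next step computed alike and add the median of its class; the barrier at ωB97M-V/def2-TZVP should lie within 0.9 kcal/mol of that: the sum lay that near in eight of ten or more of the steps counted. With nothing added this step's barriers at B3LYP-D3(BJ)/def2-SVP and at ωB97M-V/def2-TZVP lie 3.0 kcal/mol apart; the sum with the median, 96.1 kcal/mol, is 0.3 kcal/mol off, within the allowance. This step is itself among the 60 steps counted.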